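What barrier and what reaction energy do the available levels of theory give for the step `[CH2:2]=[N+:3]=[N-:1].CC(C)[C:7]1=[CH:4]CCC1>>CC(C)[C@:7]12CCC[C@H:4]1[CH2:2][N:3]=[N:1]2`?

The ring of atoms in which the bonds change has five members at the saddle point: C2, N3, N1, C7 and C4. As drawn, from left to right, this step is a 1,3-dipolar cycloaddition of a diazo compound to an alkene. In `[CH2:2]=[N+:3]=[N-:1]` the methylene carbon is C2 and the terminal nitrogen is N1. In `CC(C)[C:7]1=[CH:4]CCC1` the double bond joins C4, which bears a hydrogen, to C7, which bears the isopropyl group. Two bonds form: C2-C4 and N1-C7. C4-C7 drops to a single bond, and C2-N3 drops to a single bond. The product `CC(C)[C@:7]12CCC[C@H:4]1[CH2:2][N:3]=[N:1]2` has the carbon ring of the alkene fused to the new ring along C4-C7.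

The saddle point and the minima on both sides were optimised at B3LYP-D3(BJ)/def2-SVP, and each further level is a single point on those geometries. How high is the barrier at each level, what is the reaction energy, and how far does each barrier lie from that of the geometry's own level?

What follows is electronic energy at B3LYP-D3(BJ)/def2-SVP in the gas phase, with each barrier counted from the separated molecules, wherever nothing else is named. For the addition of `C=[N+]=[N-]` to `CC(C)C1=CCCC1`, the calculation finds a barrier of 13.9 kcal/mol above the separated molecules, in electronic energy at B3LYP-D3(BJ)/def2-SVP in the gas phase. The whole step comes to a reaction energy of -36.5 kcal/mol between the separate, relaxed molecules of the two sides, in electronic energy at B3LYP-D3(BJ)/def2-SVP in the gas phase.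

What does the same functional give with another basis set? The saddle point stands at a barrier of 16.8 kcal/mol above the separated molecules, in electronic energy at B3LYP-D3(BJ)/def2-TZVP//B3LYP-D3(BJ)/def2-SVP in the gas phase. For the whole step there is a reaction energy of -31.6 kcal/mol between the separate, relaxed molecules of the two sides, in electronic energy at B3LYP-D3(BJ)/def2-TZVP//B3LYP-D3(BJ)/def2-SVP in the gas phase. With B3LYP-D3(BJ)/def2-SVP as the reference, B3LYP-D3(BJ)/def2-TZVP//B3LYP-D3(BJ)/def2-SVP gives a barrier, counted from the separated molecules, that is 2.9 kcal/mol higher, in electronic energy in the gas phase.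

A second functional comes next, with M06-2X/def2-TZVP as its level. Its saddle point stands at a barrier of 19.8 kcal/mol above the separated molecules, in electronic energy at M06-2X/def2-TZVP//B3LYP-D3(BJ)/def2-SVP in the gas phase. The two sides of the step are separated by a reaction energy of -38.1 kcal/mol between the separate, relaxed molecules of the two sides, in electronic energy at M06-2X/def2-TZVP//B3LYP-D3(BJ)/def2-SVP in the gas phase. With B3LYP-D3(BJ)/def2-SVP as the reference, M06-2X/def2-TZVP//B3LYP-D3(BJ)/def2-SVP gives a barrier, counted from the separated molecules, that is 5.9 kcal/mol higher, in electronic energy in the gas phase.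

The third functional appears with two basis sets, and ωB97X-D/def2-SVP is the one to take up now. Here the calculation has a barrier of 17.1 kcal/mol above the separated molecules, in electronic energy at ωB97X-D/def2-SVP//B3LYP-D3(BJ)/def2-SVP in the gas phase. The step itself comes out with a reaction energy of -43.8 kcal/mol between the separate, relaxed molecules of the two sides, in electronic energy at ωB97X-D/def2-SVP//B3LYP-D3(BJ)/def2-SVP in the gas phase. With B3LYP-D3(BJ)/def2-SVP as the reference, ωB97X-D/def2-SVP//B3LYP-D3(BJ)/def2-SVP gives a barrier, counted from the separated molecules, that is 3.2 kcal/mol higher, in electronic energy in the gas phase.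

That leaves ωB97X-D/def2-TZVP. The saddle point stands at a barrier of 20.2 kcal/mol above the separated molecules, in electronic energy at ωB97X-D/def2-TZVP//B3LYP-D3(BJ)/def2-SVP in the gas phase. For the step there is a reaction energy of -39.1 kcal/mol between the separate, relaxed molecules of the two sides, in electronic energy at ωB97X-D/def2-TZVP//B3LYP-D3(BJ)/def2-SVP in the gas phase. With B3LYP-D3(BJ)/def2-SVP as the reference, ωB97X-D/def2-TZVP//B3LYP-D3(BJ)/def2-SVP gives a barrier, counted from the separated molecules, that is 6.3 kcal/mol higher, in electronic energy in the gas phase.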